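The reaction as drawn is `CC(=O)[CH:2]=[N+:8]=[N-:3].C[C:5](Oc1ccccc1)=[CH2:9]>>CC(=O)[C@@H:2]1[N:8]=[N:3][CH2:9][C@:5]1(C)Oc1ccccc1`. C2 carries an acetyl group and one hydrogen, and it is double-bonded to N8, which is bonded in turn to the terminal nitrogen N3. In the other molecule, C5 carries a methyl group and a phenoxy group, and its double bond runs to C9, an unsubstituted methylene end.

As drawn, from left to right, this step is a 1,3-dipolar cycloaddition of a diazo compound to an alkene.

The new bonds C2-C5 and N3-C9 form in the same step. C5-C9 drops to a single bond, as does C2-N8. The product is a five-membered ring of C2, N8, N3, C9 and C5, with a double bond between N8 and N3. C2 keeps its acetyl group, and C5 keeps its methyl and phenoxy groups. The calculated transition state is s-trans, with the oxygen of the carbonyl group on C2 on the side of its bond to C2 away from the double bond C2-N8.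

From the structures one would expect the acetyl group to make the diazo partner electron-poor and the phenoxy group to make the alkene electron-rich. The forecaster reasoned that electrons should flow mainly from the alkene into the diazo group. The forecaster judged that this electronic match should keep the barrier down. It thought that the fully substituted C5 and the s-trans acetyl group would raise the transition state a bit. The forecaster reasoned that two pi bonds turned into two sigma bonds in a five-membered ring should release much energy. It expected the lost enol ether conjugation and the new quaternary centre at C5 to take part of that back.

Here the level is ωB97M-V/def2-TZVP//B3LYP-D3(BJ)/def2-SVP in the gas phase, energies are told in electronic energy and a barrier is measured from the separated molecules, save where something else is named. The calculation assigns this saddle point a 23.9 kcal/mol barrier above the separated molecules, in electronic energy at ωB97M-V/def2-TZVP//B3LYP-D3(BJ)/def2-SVP in the gas phase. Concerning the barrier, the blind forecast of 21.0 kcal/mol for the barrier in electronic energy above the separated molecules at ωB97M-V/def2-TZVP//B3LYP-D3(BJ)/def2-SVP in the gas phase turned out 2.9 kcal/mol too low.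

The next question is what other levels give for the same saddle point. Keeping the structures of the saddle point and of the minima on both sides as B3LYP-D3(BJ)/def2-SVP gave them, the barrier in electronic energy above the separated molecules in the gas phase is 18.0 kcal/mol at B3LYP-D3(BJ)/def2-SVP, 22.6 kcal/mol at M06-2X/6-311+G(d,p), 26.1 kcal/mol at M06-2X/def2-TZVP and 23.9 kcal/mol at ωB97M-V/def2-TZVP. Set against the geometry's own level, from B3LYP-D3(BJ)/def2-SVP to M06-2X/6-311+G(d,p)//B3LYP-D3(BJ)/def2-SVP the barrier, counted from the separated molecules, rises by 4.6 kcal/mol; both barriers are in electronic energy in the gas phase. Likewise, from B3LYP-D3(BJ)/def2-SVP to M06-2X/def2-TZVP//B3LYP-D3(BJ)/def2-SVP the barrier, counted from the separated molecules, rises by 8.1 kcal/mol; both barriers are in electronic energy in the gas phase.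

Continuum media come last. At B3LYP-D3(BJ)/def2-SVP, in electronic energy, a conductor-like polarizable continuum model of acetonitrile in place of the gas phase raises the barrier, counted from the separated molecules, by 2.6 kcal/mol, and at B3LYP-D3(BJ)/def2-SVP, in electronic energy, the SMD (solvation model based on density) continuum model of acetonitrile in place of the gas phase raises the barrier, counted from the separated molecules, by 2.2 kcal/mol. Then at B3LYP-D3(BJ)/def2-SVP, in electronic energy, a conductor-like polarizable continuum model of toluene in place of the gas phase raises the barrier, counted from the separated molecules, by 1.5 kcal/mol, and at B3LYP-D3(BJ)/def2-SVP, in electronic energy, the SMD (solvation model based on density) continuum model of toluene in place of the gas phase raises the barrier, counted from the separated molecules, by 1.6 kcal/mol.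

The step ends in a reaction energy that comes to -21.7 kcal/mol between the minima at the two ends of the path, in electronic energy at ωB97M-V/def2-TZVP//B3LYP-D3(BJ)/def2-SVP in the gas phase. A second value is a reaction energy that comes to -13.0 kcal/mol between the minima at the two ends of the path, in electronic energy at B3LYP-D3(BJ)/def2-SVP in the gas phase. A third is a reaction energy that comes to -26.9 kcal/mol between the separate, relaxed molecules of the two sides, in electronic energy at ωB97M-V/def2-TZVP//B3LYP-D3(BJ)/def2-SVP in the gas phase. The blind forecast of -33.0 kcal/mol for the reaction energy in electronic energy between the separate, relaxed molecules of the two sides at ωB97M-V/def2-TZVP//B3LYP-D3(BJ)/def2-SVP in the gas phase turned out 6.1 kcal/mol too low.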